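Start with the two partners as drawn, the diene `COC/[CH:1]=[CH:9]/[CH:7]=[CH2:6]` and the aldehyde `c1coc(C[CH:5]=[O:4])n1`. On the diene, C1 carries a methoxymethyl group, and C6 at the other end of the chain is a bare methylene end. On the aldehyde, O4 is the carbonyl oxygen, and next to the carbonyl carbon C5 stands a methylene linked to an oxazole ring. Written as one step, the change is `COC/[CH:1]=[CH:9]/[CH:7]=[CH2:6].c1coc(C[CH:5]=[O:4])n1>>COC[C@H:1]1[CH:9]=[CH:7][CH2:6][O:4][C@H:5]1Cc1ncco1`.

As drawn, from left to right, this step is a hetero-Diels-Alder reaction of a diene with a heterodienophile.

Two new bonds, C1-C5 and C6-O4, close a six-membered ring. C5-O4, C1-C9 and C7-C6 each drop to a single bond, and C9-C7 rises to a double bond. In the endo transition state the reacting atoms form a ring of six atoms.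

The forecaster judged the carbonyl a weak partner for a diene. It reasoned that the arm ending in the oxazole would bring no activation. It reasoned that the methoxymethyl group would be no strong donor on the diene. The diene would also have to pay for adopting the s-cis conformation. It concluded that the barrier would stand above that of an activated case. For the energy of the whole step, the forecaster reasoned that two sigma bonds would replace two pi bonds. It expected the sacrifice of the strong carbonyl pi bond to leave the step less exothermic than an all-carbon cycloaddition.

How high is the climb to that ring of six atoms? The setting, unless another is named: electronic energy, ωB97M-V/def2-TZVP//B3LYP-D3(BJ)/def2-SVP, the gas phase, with a barrier measured from the separated molecules. The calculation gives a barrier that comes to 21.1 kcal/mol in electronic energy above the separated molecules at ωB97M-V/def2-TZVP//B3LYP-D3(BJ)/def2-SVP in the gas phase. The blind forecast of 28.0 kcal/mol for the barrier in electronic energy above the separated molecules at ωB97M-V/def2-TZVP//B3LYP-D3(BJ)/def2-SVP in the gas phase proved 6.9 kcal/mol too high.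

Next comes the starting point of the count. The second starting point is the complex that the two partners form, and from there the climb is a barrier that comes to 26.8 kcal/mol in electronic energy above the complex of the two partners at ωB97M-V/def2-TZVP//B3LYP-D3(BJ)/def2-SVP in the gas phase. The same question can be put at the level of the geometries. Counted from the complex of the two partners the barrier in electronic energy at B3LYP-D3(BJ)/def2-SVP in the gas phase is 8.2 kcal/mol higher than counted from the separated molecules. One caution: in a basis of this size each partner borrows the other's basis functions once the two are close, which lowers the complex and the transition state by a few kcal/mol against the separated molecules (basis-set superposition).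

Now take the method. Keeping the structures of the saddle point and of the minima on both sides as B3LYP-D3(BJ)/def2-SVP gave them, the barrier in electronic energy above the separated molecules in the gas phase is 14.9 kcal/mol at B3LYP-D3(BJ)/def2-SVP, 26.6 kcal/mol at B3LYP/6-31G(d), 17.9 kcal/mol at ωB97X-D/def2-SVP, 22.8 kcal/mol at ωB97X-D/def2-TZVP and 21.1 kcal/mol at ωB97M-V/def2-TZVP. Three of these shifts are worth writing out. Going from B3LYP-D3(BJ)/def2-SVP to B3LYP/6-31G(d)//B3LYP-D3(BJ)/def2-SVP, in electronic energy in the gas phase, raises the barrier, counted from the separated molecules, by 11.7 kcal/mol. Going from B3LYP-D3(BJ)/def2-SVP to ωB97X-D/def2-SVP//B3LYP-D3(BJ)/def2-SVP, in electronic energy in the gas phase, raises the barrier, counted from the separated molecules, by 3.0 kcal/mol. Going from B3LYP-D3(BJ)/def2-SVP to ωB97X-D/def2-TZVP//B3LYP-D3(BJ)/def2-SVP, in electronic energy in the gas phase, raises the barrier, counted from the separated molecules, by 7.9 kcal/mol.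

That leaves the place where the step leads. The path has a reaction energy that comes to -23.4 kcal/mol in electronic energy between the minima at the two ends of the path at ωB97M-V/def2-TZVP//B3LYP-D3(BJ)/def2-SVP in the gas phase. The geometry's own method has a reaction energy that comes to -20.4 kcal/mol in electronic energy between the minima at the two ends of the path at B3LYP-D3(BJ)/def2-SVP in the gas phase. The two sides have a reaction energy that comes to -30.5 kcal/mol in electronic energy between the separate, relaxed molecules of the two sides at ωB97M-V/def2-TZVP//B3LYP-D3(BJ)/def2-SVP in the gas phase. The blind forecast of -16.0 kcal/mol for the reaction energy in electronic energy between the separate, relaxed molecules of the two sides at ωB97M-V/def2-TZVP//B3LYP-D3(BJ)/def2-SVP in the gas phase proved 14.5 kcal/mol too high.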